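`O=C1CC/[N+:4](=[CH:8]/c2ccc(F)cc2)[N-:3]1.C[CH:5]=[O:2]`

Four dipoles differ only in the group on C8: how high is the barrier when each adds to the same aldehyde, and which other computed quantity changes from member to member along with that barrier?

Take the 4-fluorophenyl member as the model: `O=C1CC/[N+:4](=[CH:8]/c2ccc(F)cc2)[N-:3]1.C[CH:5]=[O:2]>>C[C@@H:5]1[N:3]2C(=O)CC[N:4]2[C@H:8](c2ccc(F)cc2)[O:2]1`. Two molecules meet here. One is the dipole `O=C1CC/[N+](=C/c2ccc(F)cc2)[N-]1`, and the other is the aldehyde `CC=O`, which stays the same in all four members.

Read the dipole from its ring. That ring, as drawn, has five members: a carbonyl carbon, two methylene carbons and two nitrogen atoms bonded to each other. N3 carries the formal negative charge and is bonded to the carbonyl carbon. N4 carries the formal positive charge, is bonded to a ring methylene and is double-bonded to C8. C8 stands outside the ring and bears one hydrogen and the group that varies. The atoms C8, N4 and N3 make up the reacting chain of the dipole, with N4 as its middle atom. The aldehyde brings C5, which bears a methyl group and one hydrogen, and O2, double-bonded to C5.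

Two bonds form: C8-O2 and N3-C5. Each end of the dipole thus takes one end of the carbonyl group of the aldehyde, C8 the oxygen and N3 the carbon. C8-N4 drops to a single bond, and O2-C5 drops to a single bond. No atom is lost, and the formal charges on N3 and N4 are gone in the product.

Follow the atoms through the reaction. C8 starts with three neighbours and ends with four: N4, O2, its hydrogen and the varied group. C5 likewise ends with four: O2, N3, its methyl group and its hydrogen. N3 starts with two neighbours and ends with three. O2 starts with one neighbour and ends with two. N4 keeps its three neighbours, and its link to C8 is a single bond in the product. The product `C[C@H:5]1[O:2][C@@H:8](c2ccc(F)cc2)[N:4]2CCC(=O)[N:3]12`, as drawn, holds two five-membered rings that share the bond between the two nitrogen atoms. The new ring runs through C5, N3, N4, C8 and O2. The old ring keeps its carbonyl group beside N3.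

What differs between the members sits on C8 itself, a reacting atom. Beside the 4-fluorophenyl dipole stand `O=C1CC/[N+:4](=[CH:8]/c2ccc(Br)cc2)[N-:3]1`, the 4-bromophenyl member, `O=C1CC/[N+:4](=[CH:8]/c2ccccc2)[N-:3]1`, the phenyl member, and `O=C1CC/[N+:4](=[CH:8]/C2CCC2)[N-:3]1`, the cyclobutyl member. The drawn structures fall into two groups. One group holds the 4-fluorophenyl, 4-bromophenyl and phenyl members, where C8 is bonded directly to a carbon of a benzene ring. Within this group the difference lies three ring bonds away from that carbon, at the ring position opposite: fluorine, bromine or hydrogen. The other group holds the cyclobutyl member alone, where C8 is bonded to a saturated ring of four carbons. That neighbour of C8 is a ring carbon with one hydrogen, and no double bond stands next to C8-N4 on that side.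

How high, then, is the barrier, and does it separate these two groups? For the energies, unless something else is named, barriers are counted from the separated molecules and given in electronic energy, in the gas phase, at ωB97M-V/def2-TZVP//B3LYP-D3(BJ)/def2-SVP. The calculation places the four additions in rising order of the barrier in electronic energy above the separated molecules at ωB97M-V/def2-TZVP//B3LYP-D3(BJ)/def2-SVP in the gas phase: the cyclobutyl member, 3.7 kcal/mol; the 4-bromophenyl member, 6.5 kcal/mol, and the phenyl member, 6.5 kcal/mol, and the 4-fluorophenyl member, 6.7 kcal/mol, about the same. Overall the computed values span a range of 3.0 kcal/mol between the lowest and the highest value of the barrier in electronic energy above the separated molecules at ωB97M-V/def2-TZVP//B3LYP-D3(BJ)/def2-SVP in the gas phase in the series.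

Does the energy of the whole reaction change from member to member along with the barrier? Computed values run in rising order of the reaction energy in electronic energy between the separate, relaxed molecules of the two sides at ωB97M-V/def2-TZVP//B3LYP-D3(BJ)/def2-SVP in the gas phase: the cyclobutyl member, -27.1 kcal/mol; the 4-bromophenyl member, -24.5 kcal/mol, and the phenyl member, -24.4 kcal/mol, and the 4-fluorophenyl member, -24.3 kcal/mol, about the same.

The transition state itself comes next. For its description, by bond order is meant the Wiberg bond order in the IAO basis, by charge the IAO charge, at B3LYP-D3(BJ)/def2-SVP. Where on the path does the saddle point stand? The transition state is central in all four members.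

How far has each new bond come at that point? Among the three members with a benzene ring, C8-O2 has made 36% of its change in bond order at the transition state of the 4-fluorophenyl member, C8-O2 has made 36% of its change in bond order at the transition state of the 4-bromophenyl member, and C8-O2 has made 36% of its change in bond order at the transition state of the phenyl member. Beside them, C8-O2 has made 36% of its change in bond order at the transition state of the cyclobutyl member. Turning to the other new bond, N3-C5 has made 53% of its change in bond order at the transition state of the 4-fluorophenyl member, N3-C5 has made 53% of its change in bond order at the transition state of the 4-bromophenyl member, and N3-C5 has made 53% of its change in bond order at the transition state of the phenyl member. Alongside these, N3-C5 has made 51% of its change in bond order at the transition state of the cyclobutyl member.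

Where does the charge stand on the reacting atoms? The atom that bears the varied group has 0.10 e on C8 at the transition state of the 4-fluorophenyl member, 0.10 e on C8 at the transition state of the 4-bromophenyl member and 0.10 e on C8 at the transition state of the phenyl member. Beside them stands 0.12 e on C8 at the transition state of the cyclobutyl member. At the other end of the dipole, the optimised structures have -0.27 e on N3 at the transition state of the 4-fluorophenyl member, -0.27 e on N3 at the transition state of the 4-bromophenyl member and -0.27 e on N3 at the transition state of the phenyl member. The fourth value there is -0.28 e on N3 at the transition state of the cyclobutyl member. The oxygen and the carbon of the aldehyde hold -0.51 e on O2 at the transition state of the 4-fluorophenyl member and 0.22 e on C5. With the saturated ring on C8, these two atoms hold -0.51 e on O2 at the transition state of the cyclobutyl member and 0.22 e on C5.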